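Look at the two structures with me, and begin where the forecaster began. On seeing `CCN(C)C/[C:1](C)=[O+:7]\[O-:9]` next to `CCN(C)C[C:1]1(C)[O:9][O:7]1`, the forecaster thought of a ring closure in which the terminal oxygen would swing toward the carbon. You can read the bookkeeping off the drawings yourself. O9 carries the formal negative charge, O7 the formal positive one, and C1 is doubly bonded to O7. In the product C1, O7 and O9 make up a ring of three atoms. C1-O9 forms. C1 also bears a methyl group and a methylene group that leads to a tertiary amine nitrogen.

What did the forecaster make of the cost? It reasoned that the conjugated system would have to twist and that C1 would have to pyramidalize. The forecaster expected the oxygen lone pairs to be pushed close to one another in the ring, and it judged this to be the main source of the barrier. The two alkyl groups on C1 should, in the forecaster's view, make closure easier than in a parent with hydrogens on that carbon. The amine might steady the reactant electrostatically, and the forecaster thought that this would push the barrier up again slightly. On balance it expected a barrier somewhat under that of the unsubstituted parent.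

And the geometry? The forecaster reasoned that the new bond would still be long at the top of the path, because the cost of the ring should be paid late while the loss of conjugation should begin early. It expected appreciable pyramidalization at C1 by then, and so it guessed a central transition state.

Now to the calculation, starting with the geometry. The optimised saddle point, where the reacting atoms form a ring of three atoms, has a single imaginary frequency of 447i cm-1. Where is the terminal oxygen at that moment? The structure shows C1-O9 at 1.99 Å at the transition state. The forecast of 1.97 Å for C1-O9 is 0.02 Å shorter than the calculated value and counts as a hit. For reference, the closed ring has C1-O9 at 1.39 Å at the product end of the path.

How much bonding goes with that distance? One convention before you hear it: by bond order is meant the Wiberg bond order in the IAO basis, by charge the IAO charge, at B3LYP-D3(BJ)/def2-SVP. The saddle point carries a C1-O9 bond order of 0.38 at the transition state and a C1-O7 bond order of 1.32. Set against the finished ring, C1-O9 has covered 13% of the way to its product bond order. The charges can be followed on the same two atoms: the carbon has 0.31 e on C1 at the reactant end of the path and 0.42 e on C1 at the transition state. The oxygen has -0.47 e on O9 at the reactant end of the path and -0.44 e on O9 at the transition state. As for the course of the path, along the path the bonds change in one stage. On the place of the saddle point along it, the blind forecast that the transition state would be central does not hold: this is an early transition state.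

That leaves the energies, and you need their convention: the level is ωB97M-V/def2-TZVP//B3LYP-D3(BJ)/def2-SVP in the gas phase and the energies are given in electronic energy, unless something else is named; a barrier is counted from the minimum at the reactant end of the path. Between the two ends, the calculation finds a reaction energy of -23.8 kcal/mol in electronic energy between the minima at the two ends of the path at ωB97M-V/def2-TZVP//B3LYP-D3(BJ)/def2-SVP in the gas phase. How high is the climb? Two other functionals come in ahead of the reference one. One yields a barrier in electronic energy above the minimum at the reactant end of the path at B3LYP-D3(BJ)/def2-SVP in the gas phase that comes to 21.4 kcal/mol. Another yields a barrier in electronic energy above the minimum at the reactant end of the path at M06-2X/def2-TZVP//B3LYP-D3(BJ)/def2-SVP in the gas phase that comes to 21.0 kcal/mol. The reference value is a barrier in electronic energy above the minimum at the reactant end of the path at ωB97M-V/def2-TZVP//B3LYP-D3(BJ)/def2-SVP in the gas phase that comes to 18.1 kcal/mol. The blind forecast of 16.0 kcal/mol for the barrier in electronic energy above the minimum at the reactant end of the path at ωB97M-V/def2-TZVP//B3LYP-D3(BJ)/def2-SVP in the gas phase lies 2.1 kcal/mol under the calculated value.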